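Drawing first: `C[C:3]([CH3:7])=[C:4](C)[CH-:5][N+:8]#[C:2]C(F)F>>C[C:3](=[CH2:7])/[C:4](C)=[CH:5]\[N:8]=[CH:2]\C(F)F`. C2, the nitrile carbon, carries a difluoromethyl group and is triply bonded to N8, which bears the formal plus charge. Next to N8 sits C5, a carbanion carbon with one hydrogen and the formal minus charge. C5 is joined to C4, which bears a methyl group and a double bond to C3. C3 holds two methyl groups as drawn, and one of them is the reacting one: carbon C7 with its hydrogen H7. As drawn, from left to right, this step is a [1,6] shift of hydrogen from a methyl group, cis to the dipole on the far carbon of the vinyl group, to the nitrile carbon of a C-vinyl nitrile ylide, giving a 2-azatriene. Bookkeeping for later: H7-C7 breaks and H7-C2 forms. C7-C3 rises to a double bond, C3-C4 drops to a single bond, and C4-C5 rises to a double bond. In the product the formal charges are gone, C7 is a methylene end, and C2 bears the former H7 and the difluoromethyl group, with a double bond to N8. Geometries from B3LYP-D3(BJ)/def2-SVP; on them electronic energies in the gas phase, barriers from the reactant at its lowest located minimum. The barrier of this step: 12.8 kcal/mol at B3LYP-D3(BJ)/def2-SVP; 14.3 kcal/mol at B3LYP-D3(BJ)/def2-TZVP; the move, +1.5 kcal/mol. The 166 steps of its class computed alike show +1.4 kcal/mol in the median for that change, eight of ten between +1.1 kcal/mol and +1.7 kcal/mol: this step lies inside that span. The B3LYP-D3(BJ)/def2-TZVP barrier of a next step computed alike is estimated from its B3LYP-D3(BJ)/def2-SVP barrier by adding the class's median, and 0.3 kcal/mol is the allowance: no fewer than eight of ten counted steps lay within the allowance. This step's own barriers, 12.8 kcal/mol at B3LYP-D3(BJ)/def2-SVP and 14.3 kcal/mol at B3LYP-D3(BJ)/def2-TZVP, differ by 1.5 kcal/mol; with the median added the sum reads 14.2 kcal/mol and misses by 0.1 kcal/mol: within the allowance. This step is not among the 166 steps counted.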